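`Fc1c(F)c(F)c([C@@H:2]([CH3:8])[O:1][CH:4]=[O:9])c(F)c1F`

C2 in `Fc1c(F)c(F)c([C@@H:2]([CH3:8])[O:1][CH:4]=[O:9])c(F)c1F` carries three groups besides its hydrogen: the methyl carbon C8, a pentafluorophenyl ring, and the oxygen O1 of a formate ester. The ring carbon bound to C2 has a fluorine-bearing carbon on each side. O1 is joined to the formyl carbon C4, which bears one hydrogen and the doubly bonded oxygen O9. C8 bears three hydrogens, among them H8, and C2 is drawn as a stereocentre.

What stands on the product side? One molecule is pentafluorostyrene, `Fc1c(F)c(F)c([CH:2]=[CH2:8])c(F)c1F`, with the ring on C2 and a terminal methylene at C8. The other is formic acid, `[O:1]=[CH:4][OH:9]`, in which C4 bears O1 as its carbonyl oxygen and O9 as its hydroxyl oxygen, with the former H8 on O9.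

As drawn, from left to right, this step is an ester pyrolysis (syn elimination of an acid from a carboxylic or carbonic ester).

Which bond is new? H8-O9 forms: the hydrogen H8 passes from the methyl carbon C8 to O9, the carbonyl oxygen of the ester.

Which bonds are gone? H8-C8 breaks. C2-O1 breaks as well, and this parts the ester oxygen from the carbon that carries the ring.

Which bonds remain, drawn with a new order? C8-C2 rises to a double bond. O1-C4 rises to a double bond. C4-O9 drops to a single bond.

What do the reacting atoms make up at the transition state? C2, C8, H8, O9, C4 and O1 form a ring of six atoms.

Both levels are run on one set of geometries, from B3LYP-D3(BJ)/def2-SVP; all energies are electronic energies in the gas phase; a reaction energy is the difference between the separate, relaxed molecules of the two sides. For this step the calculation gives a reaction energy of 18.7 kcal/mol at B3LYP-D3(BJ)/def2-SVP and of 13.8 kcal/mol at B3LYP-D3(BJ)/def2-TZVP; the shift is -4.9 kcal/mol. Among the 220 steps counted for this class, the median shift is -5.3 kcal/mol and eight of ten fall between -6.3 kcal/mol and -4.7 kcal/mol; this step, one of those counted, lies inside that span. Given a further step of the class, the reaction energy at B3LYP-D3(BJ)/def2-TZVP is estimated as the one at B3LYP-D3(BJ)/def2-SVP less 5.3 kcal/mol, with a margin of 1.0 kcal/mol, as far as that span reaches from the median; what the margin covers is the shift's spread among the counted steps, not the error of either level. For this step the rule yields 18.7 kcal/mol less 5.3 kcal/mol, that is 13.4 kcal/mol, where B3LYP-D3(BJ)/def2-TZVP gives 13.8 kcal/mol; 0.4 kcal/mol apart, inside the margin.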